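Two molecules stand on the left of the drawing and one on the right: `O=C(Nc1cccc(CO)c1)/[CH:2]=[CH:1]/c1cn(-c2ccccc2)nc1-c1cccnc1.C1[CH:4]=[CH:9][CH:8]=[CH:5]1>>O=C(Nc1cccc(CO)c1)[C@H:2]1[C@H:1](c2cn(-c3ccccc3)nc2-c2cccnc2)[C@H:4]2C[C@@H:5]1[CH:8]=[CH:9]2`.

In the substrate, C1 and C2 are joined by a double bond. C2 carries the amide carbonyl, whose nitrogen bears a phenyl ring with a hydroxymethyl group. C1 carries a pyrazole ring, which has a phenyl group on nitrogen and a pyridine ring on the carbon next to the point of attachment. The cyclopentadiene is a five-membered ring: C4-C9 and C8-C5 are double bonds, C9-C8 is a single bond, and one methylene carbon closes the ring. In the product, C1-C4 and C2-C5 are new bonds and the methylene carbon bridges C4 and C5. C2-C1, C4-C9 and C8-C5 each drop to a single bond, and C9-C8 becomes a double bond.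

The drawing shows a Diels-Alder reaction.

What would someone expect who has only these structures? The forecaster saw the structures, the bonds that change, the method and what was asked, and no number. The forecaster judged the cyclopentadiene a very good diene and the alkene of the substrate only moderately activated. It reasoned that donation from nitrogen would weaken the amide carbonyl as an acceptor. The forecaster thought the pyrazole on C1 would push density into the alkene. It expected the conjugation across pyrazole, alkene and carbonyl to be lost at the saddle point. Substitution at both alkene carbons should add hindrance. The forecaster therefore expected a barrier clearly above that of a simple acrylate.

The forecaster then turned to the two new bonds. It reasoned that the carbonyl alone would make C1 the more electrophilic end, with C1-C4 shorter than C2-C5. It thought the pyrazole on C1 would oppose this by its size and by stabilising charge or radical character there. The forecaster expected the carbonyl to win slightly, so that C1-C4 would be a little shorter than C2-C5.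

How high is the barrier? Energies and structures rest on OrbMol v2 (a neural network potential). The potential approximates ωB97M-V with def2-TZVPD. Geometries and energies both include a correction from a small network taught on like steps at the potential's target DFT level. For all that comes next, gas-phase electronic energy is meant, measured from the partners' complex. The calculation yields a barrier that comes to 21.3 kcal/mol. The blind forecast of 21.0 kcal/mol for the barrier was 0.3 kcal/mol too low. Only one starting conformer and arrangement of the partners was followed.

How do the two sides of the step compare in energy? Next comes an energy change of -20.1 kcal/mol from the first minimum to the last.

How far have the bonds changed at the transition state? Here, the charges and the Wiberg bond orders are those of GFN2-xTB. The two new bonds carry a C1-C4 bond order of 0.34 in the transition state and a C2-C5 bond order of 0.29. The three bonds drawn double in the reactants carry a C2-C1 bond order of 1.42, a C4-C9 bond order of 1.44 and a C8-C5 bond order of 1.47. The bond drawn single in the ring of the cyclopentadiene has a C9-C8 bond order of 1.40.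

And how long are the new bonds? The optimised product has C1-C4 of length 1.57 Å at the product end and C2-C5 at 1.57 Å at the product end. The computed saddle point has C1-C4 at 2.15 Å in the transition structure. The guess of 2.19 Å for C1-C4 came out 0.04 Å too long. The other new bond stands with C2-C5 measuring 2.25 Å in the transition structure. The forecast of 2.26 Å for C2-C5 ended up 0.01 Å too long. The carbonyl group on the alkene lies away from the diene (exo), and the other approach is not told here.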